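The forecaster thought first of a loss of molecular hydrogen from a saturated five-membered ring. The starting material is `[H]/N=C1/CO[C@H](C)O1`, with labels `[H]/N=[C:7]1\[O:8][C@@H:1](C)[O:10][CH2:6]1`. C1 carries a methyl group and H1 and sits between the two ring oxygens O8 and O10. C6 carries H6 and is bonded to O10 on one side and to C7 on the other. C7 bears the exocyclic imine nitrogen. C1 and C6 are not bonded to each other; O10 lies between them. In the step, C1-H1 breaks, C6-H6 breaks and H1-H6 forms, so the reacting atoms H1, C1, O10, C6 and H6 make up a ring of five. The products as drawn are `C[c:1]1[o:8][c:7]([NH-])[cH:6][o+:10]1` and `[H][H]`, the first with a formal positive charge on O10 and a formal negative charge on the exocyclic nitrogen.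

The forecaster reasoned that two strong carbon-hydrogen bonds would be traded for one bond between the hydrogens and some pi bonding. It expected a product with separated charges to be poorly stabilized when no solvent surrounds it. The forecaster concluded that the step should cost a great deal of energy overall. It expected that cost to push the saddle point toward the product side. The forecaster pictured both carbon-hydrogen bonds stretched beyond their usual length, and it expected the two hydrogens to stand close to the spacing of the free molecule. The forecaster argued that the barrier should rank among the highest for a unimolecular step, since it thought both carbon-hydrogen bonds would have to be cleaved at once on the way to a charge-separated product.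

Now to what the calculation gives, geometry before energy. On the course of the reaction, the path runs in one stage. The carbon-hydrogen bonds start out ordinary: the calculation gives a C1-H1 distance of 1.11 Å at the reactant end of the path and a C6-H6 distance of 1.11 Å. The saddle point shows lengths of 0.91 Å for H1-H6 and 1.70 Å for C1-H1 and 1.74 Å for C6-H6 at the transition state. For the hydrogen molecule that leaves, the calculation finds an H1-H6 distance of 0.76 Å at the product end of the path. Between the two stretched bonds, C1-H1 at the transition state, 1.70 Å, is shorter than C6-H6, 1.74 Å.

How far has the bonding itself changed at that point? A word on definitions: the bond orders are of Wiberg's kind, in the IAO basis and the charges are IAO charges. The calculation gives an H1-H6 bond order of 0.62 at the transition state, and the bond order of C1-H1 at the transition state, 0.29, and that of C6-H6, 0.29, are about the same. By the same measure, the three forming and breaking bonds have made 67% of their change in bond order on average at the transition state. The ring bonds around C1 and C6 take part as well, with a C1-O10 bond order of 1.17, a C1-O8 bond order of 1.08 and a C6-C7 bond order of 1.12. The charges tell where the electrons of the departing pair sit. The calculation puts H1 with a charge of 0.11 e at the reactant end of the path and H1 with a charge of -0.04 e at the transition state. Its partner is H6 with a charge of 0.13 e at the reactant end of the path and H6 with a charge of 0.02 e at the transition state.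

The energies need a convention: unless something else is named, an energy here is an electronic energy at B3LYP-D3(BJ)/def2-SVP in the gas phase, and a barrier is counted from the minimum at the reactant end of the path. For the climb, the same saddle point gives a barrier in electronic energy above the minimum at the reactant end of the path in the gas phase of 78.8 kcal/mol at M06-2X/def2-TZVP, 77.8 kcal/mol at ωB97M-V/def2-TZVP and 71.2 kcal/mol at B3LYP-D3(BJ)/def2-SVP. For the whole step the calculation gives a reaction energy of 59.3 kcal/mol in electronic energy between the minima at the two ends of the path at B3LYP-D3(BJ)/def2-SVP in the gas phase.

That leaves the guesses, one at a time. On the place of the saddle point along the path, the blind forecast that the transition state would be late holds: the transition state is late. On the new bond between the hydrogens, the blind forecast of 0.98 Å for H1-H6 at the transition state came out 0.07 Å too long, which counts as a hit. On the bond from the carbon between the two oxygens, the forecast of 1.55 Å for C1-H1 came out 0.15 Å too short, which counts as a hit. On the height of the climb, the blind forecast of 92.0 kcal/mol for the barrier in electronic energy above the minimum at the reactant end of the path at B3LYP-D3(BJ)/def2-SVP in the gas phase came out 20.8 kcal/mol too high.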